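`CN(C)C(=O)[C:2]1=[C:8](C(F)(F)F)[CH2:6][S:7](=O)(=O)[CH2:5]1`

What sits at the reacting atoms of this ring, and which bonds change between its labelled atoms?

Start with the groups in the drawing, a dimethylamide group on C2 and a trifluoromethyl group on C8: `CN(C)C(=O)[C:2]1=[C:8](C(F)(F)F)[CH2:6][S:7](=O)(=O)[CH2:5]1>>CN(C)C(=O)[C:2]([C:8](C(F)(F)F)=[CH2:6])=[CH2:5].O=[S:7]=O`. The step drawn here, read from left to right, is a cheletropic loss of sulfur dioxide from a 3-sulfolene to a diene.

The reactant is a five-membered ring of S7, C5, C2, C8 and C6, with a double bond between C2 and C8. S7 is a sulfonyl sulfur with two oxygens, and it is bonded to the two methylene carbons C5 and C6. The dimethylamide group is attached to C2 through its carbonyl carbon, and its nitrogen holds two methyl groups. C5 is joined to C2 and C6 to C8, so the two carbon-sulfur bonds differ as drawn: one has the amide on its neighbouring carbon, the other has the trifluoromethyl group there.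

Two bonds break, C5-S7 and C6-S7, and S7 leaves as sulfur dioxide, `O=S=O`. Among the carbons, C2-C5 rises to a double bond, C6-C8 rises to a double bond, and C8-C2 drops to a single bond. The organic product is `[CH2:5]=[C:2]([C:8](=[CH2:6])C(F)(F)F)C(=O)N(C)C`, an open chain running C5, C2, C8, C6. In it, C5 and C6 are methylene ends, each with two hydrogens.

A solvent model enters by single points alone, on the geometries optimised in the gas phase; one level serves throughout, B3LYP-D3(BJ)/def2-SVP, and the energies are electronic; the zero of every barrier is the reactant at its lowest located minimum. This step's barrier is 21.3 kcal/mol in the gas phase and 22.1 kcal/mol in a conductor-like polarizable continuum model of toluene, a shift of +0.8 kcal/mol with the change of medium. Taking the 494 counted steps of the class together, the median shift of the barrier is +0.7 kcal/mol; eight of ten lie between +0.1 kcal/mol and +1.2 kcal/mol; this step, itself counted, lies within that span. If a further step of this class is in question, add 0.7 kcal/mol to the value in the gas phase, and the result estimates that step's barrier in the conductor-like model of toluene; that estimate has a margin of 0.6 kcal/mol, the span's greatest distance from the median; that margin is on the change of medium alone; at 0.6 kcal/mol the margin is over half of the median's 0.7 kcal/mol: the rule says which way the barrier shifts rather than how far. On the present step 21.3 kcal/mol plus 0.7 kcal/mol comes out at 22.0 kcal/mol; the barrier computed in the conductor-like model of toluene is 22.1 kcal/mol; the two lie 0.1 kcal/mol apart, inside the margin; without the 0.7 kcal/mol of the rule the gap is 0.8 kcal/mol. On the same geometries the more reliable ωB97M-V/def2-TZVP gives this step a gas-phase barrier of 36.0 kcal/mol.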